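`C[C:1]1=[CH:9][C:3](=O)[C:7]1(O)O`

A: Four atoms carry the whole event, and at the saddle point they make up the ring of reacting atoms: C1, C9, C3 and C7. The starting structure is `CC1=CC(=O)C1(O)O`, with labels `C[C:1]1=[CH:9][C:3](=O)[C:7]1(O)O`. C7 bears both hydroxyl groups, C3 is the carbonyl carbon, C1 carries the methyl group, and C9 has the one hydrogen.

B: Which bond goes?

A: C7-C3 breaks. That opens the molecule into a chain, `C[C:1]([CH:9]=[C:3]=O)=[C:7](O)O`.

B: And the other three bonds between those atoms?

A: Read the drawn structures. C7-C1 rises to a double bond. C1-C9 drops to a single bond. C3-C9 rises to a double bond. C3 then holds two double bonds, one to C9 and one to its oxygen, while C7 keeps both hydroxyl groups.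

B: One bond lost, three reordered. How high is the saddle point, and where does the open chain lie against the starting structure?

A: A convention comes ahead of any energy: unless something else is named, an energy here is an electronic energy at B3LYP-D3(BJ)/def2-SVP in the gas phase, and a barrier is counted from the minimum at the reactant end of the path. The saddle point and the minima on both sides were optimised there, and every other level is a single point on those geometries. For the climb the calculation gives a barrier of 29.4 kcal/mol in electronic energy above the minimum at the reactant end of the path at B3LYP-D3(BJ)/def2-SVP in the gas phase. For the balance of the step it gives a reaction energy of -4.0 kcal/mol in electronic energy between the minima at the two ends of the path at B3LYP-D3(BJ)/def2-SVP in the gas phase.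

B: What does the dispersion term do to that barrier?

A: The calculation finds that at B3LYP-D3(BJ)/def2-SVP, in electronic energy, the D3(BJ) dispersion term moves the barrier, counted from the minimum at the reactant end of the path, by 0.3 kcal/mol, which counts as about the same. The plain functional gives a barrier of 29.7 kcal/mol in electronic energy above the minimum at the reactant end of the path at B3LYP/def2-SVP//B3LYP-D3(BJ)/def2-SVP in the gas phase, and a reaction energy of -3.9 kcal/mol in electronic energy between the minima at the two ends of the path at B3LYP/def2-SVP//B3LYP-D3(BJ)/def2-SVP in the gas phase.

B: Now change functional and basis set. What comes next?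

A: For the next functional the calculation gives a barrier of 33.2 kcal/mol in electronic energy above the minimum at the reactant end of the path at M06-2X/def2-TZVP//B3LYP-D3(BJ)/def2-SVP in the gas phase. Against the geometry's own level, going from B3LYP-D3(BJ)/def2-SVP to M06-2X/def2-TZVP//B3LYP-D3(BJ)/def2-SVP, in electronic energy in the gas phase, raises the barrier, counted from the minimum at the reactant end of the path, by 3.9 kcal/mol. The balance of the step comes out as a reaction energy of -2.6 kcal/mol in electronic energy between the minima at the two ends of the path at M06-2X/def2-TZVP//B3LYP-D3(BJ)/def2-SVP in the gas phase.

B: And the remaining functional, same basis set?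

A: There the calculation gives a barrier of 34.2 kcal/mol in electronic energy above the minimum at the reactant end of the path at ωB97M-V/def2-TZVP//B3LYP-D3(BJ)/def2-SVP in the gas phase. Again against the geometry's own level, going from B3LYP-D3(BJ)/def2-SVP to ωB97M-V/def2-TZVP//B3LYP-D3(BJ)/def2-SVP, in electronic energy in the gas phase, raises the barrier, counted from the minimum at the reactant end of the path, by 4.9 kcal/mol.

B: What about the two ends of the path there?

A: The calculation gives a reaction energy of 0.7 kcal/mol in electronic energy between the minima at the two ends of the path at ωB97M-V/def2-TZVP//B3LYP-D3(BJ)/def2-SVP in the gas phase.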